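`C[C:9]#[N+:3][O-:8].CC(=O)[C:7]1=[CH:6]C(=O)C=CC1=O`

Five atoms carry the change: C9, N3 and O8 of `C[C:9]#[N+:3][O-:8]`, and C7 and C6 of `CC(=O)[C:7]1=[CH:6]C(=O)C=CC1=O`. At the saddle point these reacting atoms form a ring of five, with a carbonyl group turned s-cis to the reacting double bond beside it.

What do the drawn structures say about the bonds? C9 is the carbon end of the three-atom unit and O8 is its oxygen end, with N3 between them. C7 bears the acetyl group on the six-membered ring of the second molecule, and C6 is its neighbour with one hydrogen. C9-C7 forms and O8-C6 forms. C9-N3 is drawn triple on the left and double on the right. C7-C6 drops to a single bond. The product is `CC(=O)[C@:7]12C(=O)C=CC(=O)[C@H:6]1[O:8][N:3]=[C:9]2C`, in which a new five-membered ring shares C7 and C6 with the old six-membered one.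

Where do the structures come from? The saddle point and the minima on both sides were optimised at B3LYP-D3(BJ)/def2-SVP in the gas phase, and every other level named below is a single point on those structures.

How high is the barrier at the level of the optimisation, and where does the product lie? One convention applies: unless something else is named, an energy here is an electronic energy at B3LYP-D3(BJ)/def2-SVP in the gas phase, and a barrier is counted from the separated molecules. The approach of the two molecules costs a barrier in electronic energy above the separated molecules at B3LYP-D3(BJ)/def2-SVP in the gas phase that comes to 2.0 kcal/mol. For the closed ring the calculation finds a -32.8 kcal/mol reaction energy in electronic energy between the separate, relaxed molecules of the two sides at B3LYP-D3(BJ)/def2-SVP in the gas phase.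

What does the second hybrid give in the same basis set? The single points lead to a barrier in electronic energy above the separated molecules at PBE0-D3(BJ)/def2-SVP//B3LYP-D3(BJ)/def2-SVP in the gas phase that comes to 1.4 kcal/mol. Against the starting value, in electronic energy in the gas phase, the change from B3LYP-D3(BJ)/def2-SVP to PBE0-D3(BJ)/def2-SVP//B3LYP-D3(BJ)/def2-SVP moves the barrier, counted from the separated molecules, by 0.5 kcal/mol, which counts as about the same. The product side comes with a -39.6 kcal/mol reaction energy in electronic energy between the separate, relaxed molecules of the two sides at PBE0-D3(BJ)/def2-SVP//B3LYP-D3(BJ)/def2-SVP in the gas phase.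

And with the triple-zeta basis set? Here the same saddle point has a barrier in electronic energy above the separated molecules at PBE0-D3(BJ)/def2-TZVP//B3LYP-D3(BJ)/def2-SVP in the gas phase that comes to 4.1 kcal/mol. As for the shift, in electronic energy in the gas phase, the change from B3LYP-D3(BJ)/def2-SVP to PBE0-D3(BJ)/def2-TZVP//B3LYP-D3(BJ)/def2-SVP raises the barrier, counted from the separated molecules, by 2.2 kcal/mol. Ring closure is given a -36.7 kcal/mol reaction energy in electronic energy between the separate, relaxed molecules of the two sides at PBE0-D3(BJ)/def2-TZVP//B3LYP-D3(BJ)/def2-SVP in the gas phase.

What do the two range-separated levels of one name give? In the split-valence basis set the result is a barrier in electronic energy above the separated molecules at ωB97X-D/def2-SVP//B3LYP-D3(BJ)/def2-SVP in the gas phase that comes to 5.5 kcal/mol, and in electronic energy in the gas phase, the change from B3LYP-D3(BJ)/def2-SVP to ωB97X-D/def2-SVP//B3LYP-D3(BJ)/def2-SVP raises the barrier, counted from the separated molecules, by 3.5 kcal/mol. The matching product value is a -39.4 kcal/mol reaction energy in electronic energy between the separate, relaxed molecules of the two sides at ωB97X-D/def2-SVP//B3LYP-D3(BJ)/def2-SVP in the gas phase. In the triple-zeta basis set the saddle point stands at a barrier in electronic energy above the separated molecules at ωB97X-D/def2-TZVP//B3LYP-D3(BJ)/def2-SVP in the gas phase that comes to 9.0 kcal/mol, and in electronic energy in the gas phase, the change from B3LYP-D3(BJ)/def2-SVP to ωB97X-D/def2-TZVP//B3LYP-D3(BJ)/def2-SVP raises the barrier, counted from the separated molecules, by 7.1 kcal/mol. The product then has a -35.0 kcal/mol reaction energy in electronic energy between the separate, relaxed molecules of the two sides at ωB97X-D/def2-TZVP//B3LYP-D3(BJ)/def2-SVP in the gas phase.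

What remains is one further level. Its single points yield a barrier in electronic energy above the separated molecules at ωB97M-V/def2-TZVP//B3LYP-D3(BJ)/def2-SVP in the gas phase that comes to 5.6 kcal/mol and a -40.2 kcal/mol reaction energy in electronic energy between the separate, relaxed molecules of the two sides at ωB97M-V/def2-TZVP//B3LYP-D3(BJ)/def2-SVP in the gas phase. Set beside the optimisation's own value, in electronic energy in the gas phase, the change from B3LYP-D3(BJ)/def2-SVP to ωB97M-V/def2-TZVP//B3LYP-D3(BJ)/def2-SVP raises the barrier, counted from the separated molecules, by 3.6 kcal/mol.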